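Start with what sits on the reacting atoms. In the azide `COC(=O)[N:2]=[N+:1]=[N-:4]`, N2 carries a methoxycarbonyl group through its carbonyl carbon, N1 is the central nitrogen, and N4 is the terminal nitrogen with no substituent. In the alkyne `FC(F)C[C:6]#[CH:9]`, the terminal carbon C9 carries a hydrogen, and the internal carbon C6 carries a methylene group that leads on to a difluoromethyl group. The product as drawn is `COC(=O)[n:2]1[n:1][n:4][c:6](CC(F)F)[cH:9]1`. The step drawn here, read from left to right, is a 1,3-dipolar cycloaddition of an azide to an alkyne.

Two bonds form, N2-C9 and N4-C6. The nitrogen with the methoxycarbonyl group joins the carbon with the hydrogen, and the unsubstituted end of the azide joins the carbon with the methylene group. The five atoms N2, N1, N4, C6 and C9 make up the five-membered ring of the product. C9-C6 is drawn triple in the alkyne and is a ring bond in the product. The azide is drawn with a formal plus on N1 and a formal minus on N4, and the product is drawn with no formal charges.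

Nothing was optimised in a solvent model: the gas-phase geometries are kept, and the energy in such a model is computed on them as they are; a barrier is counted from the separated molecules; the barriers told here are electronic energies, all at B3LYP-D3(BJ)/def2-SVP. This step's barrier stands at 13.6 kcal/mol in the gas phase and at 15.1 kcal/mol in a conductor-like polarizable continuum model of toluene, and the shift is +1.5 kcal/mol. Among the steps counted for the class, 486 in all, the shifts centre on a median of +1.1 kcal/mol, with eight of ten inside +0.6 kcal/mol to +1.7 kcal/mol; this step belongs to those counted and lies within that span. With a further step of the class in view, its barrier in the gas phase plus 1.1 kcal/mol stands for the one in the conductor-like model of toluene; the margin that goes with the estimate is 0.6 kcal/mol, the span's greatest distance from the median; the margin is on the shift alone, not on how true the continuum model is; at 0.6 kcal/mol the margin is over half of the median's 1.1 kcal/mol: the rule says which way the barrier shifts rather than how far. Worked through for this step, 13.6 kcal/mol plus 1.1 kcal/mol equals 14.7 kcal/mol, and the calculation in the conductor-like model of toluene has 15.1 kcal/mol, so that 0.4 kcal/mol lies between the two, inside the margin; with nothing added the gap would be 1.5 kcal/mol. On the same geometries the more reliable ωB97M-V/def2-TZVP gives this step a gas-phase barrier of 20.8 kcal/mol.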